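What barriers do the two rival shifts of the dimethoxyboryl group in `CO[B:8](OC)[C@H:6]1[CH:4]=[CH:7][CH:9]=[C:3]1Cl` have, one onto C4 and one onto C3?

The molecule is built on a ring of five carbons. C6 is the one saturated ring carbon, and it bears a hydrogen and the boron atom B8, which carries two methoxy groups. C6 has two ring neighbours of different kinds: C4 bears a hydrogen, and C3 bears the chlorine. C4 is double-bonded to C7, C3 is double-bonded to C9, and a single bond joins C7 to C9.

The fork lies at these two neighbours. Taking chlorine as the group, the move onto C4 is the shift away from the group. In it, B8-C4 forms and B8-C6 breaks, while C6-C3 and C7-C9 rise to double bonds, and C4-C7 and C9-C3 drop to single bonds. This path ends at `CO[B:8](OC)[C@@H:4]1[CH:6]=[C:3](Cl)[CH:9]=[CH:7]1`, with chlorine on a doubly bonded ring carbon. The move onto C3 is the shift onto the substituted carbon. In it, B8-C3 forms and B8-C6 breaks, while C6-C4 and C9-C7 rise to double bonds, and C3-C9 and C7-C4 drop to single bonds. This path ends at `CO[B:8](OC)[C@@:3]1(Cl)[CH:6]=[CH:4][CH:7]=[CH:9]1`, with boron and chlorine on the same carbon.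

The forecaster reasoned that the shift onto C3 would have to build a quaternary carbon. It argued that boron would meet a carbon already shielded by chlorine, with the forming bond pressed against the chlorine lone pairs. The forecaster thought that the shift onto C4 would only have to move a hydrogen aside. It also expected that chlorine would stay conjugated on a diene carbon in the product of that shift, and that the other product would lose this conjugation. The forecaster reasoned that a less stable product would lift the barrier of its path. The forecaster expected that the shift away from the group would have the lower barrier, and it also guessed the size of the gap.

Energies are given in electronic energy at ωB97M-V/def2-TZVP//B3LYP-D3(BJ)/def2-SVP in the gas phase and a barrier is counted from the reactant at its lowest located minimum, unless something else is named. The blind forecast that the shift away from the group path would have the lower barrier holds: the barrier in electronic energy above the reactant at its lowest located minimum at ωB97M-V/def2-TZVP//B3LYP-D3(BJ)/def2-SVP in the gas phase on the shift away from the group path, 14.3 kcal/mol, is lower than that on the shift onto the substituted carbon path, 20.4 kcal/mol. On the margin between the two, the blind forecast of 3.0 kcal/mol for the gap by which the shift away from the group path would lie below the other, both barriers taken in electronic energy above the reactant at its lowest located minimum at ωB97M-V/def2-TZVP//B3LYP-D3(BJ)/def2-SVP in the gas phase, came out 3.1 kcal/mol too small.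

The next question concerns the two transition states. By bond order is meant the Wiberg bond order in the IAO basis, by charge the IAO charge, at B3LYP-D3(BJ)/def2-SVP. The transition state is central in both paths. Set side by side, the two paths are about the same in the mean share of their change in bond order that the two forming and breaking bonds have made, the charge on B8, the charge on C6 and the synchronicity, all at the transition state. At the transition state of the shift onto the substituted carbon path, B8-C3 and B8-C6 are about equally far along. The transition states show a charge of -0.21 e on C4 at the transition state of the shift away from the group path and a charge of -0.08 e on C3 at the transition state of the shift onto the substituted carbon path.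

The computed products come next: the reaction energy in electronic energy between the reactant and the product, each at its lowest located minimum at ωB97M-V/def2-TZVP//B3LYP-D3(BJ)/def2-SVP in the gas phase on the shift away from the group path, -1.2 kcal/mol, is lower than that on the shift onto the substituted carbon path, 4.7 kcal/mol.

As for the verdict on the fork, the shift away from the group path is favoured over the shift onto the substituted carbon path, of the paths computed, and the barrier in electronic energy above the reactant at its lowest located minimum at ωB97M-V/def2-TZVP//B3LYP-D3(BJ)/def2-SVP in the gas phase of the shift onto the substituted carbon path lies 6.1 kcal/mol above that of the shift away from the group path.

Last come the energies from the level used for the geometries: the barrier in electronic energy above the reactant at its lowest located minimum at B3LYP-D3(BJ)/def2-SVP in the gas phase on the shift away from the group path, 15.2 kcal/mol, is lower than that on the shift onto the substituted carbon path, 20.3 kcal/mol.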